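`Cl[C:5]([CH:7]=[CH2:3])=[CH2:2].O=C1C=C(Br)C(=O)[CH:4]=[CH:1]1`

The bonds change within a ring of six atoms, C1, C2, C5, C7, C3 and C4, and the transition state has the endo shape. Four of these atoms belong to the diene `C=CC(=C)Cl`, written with labels as `Cl[C:5]([CH:7]=[CH2:3])=[CH2:2]`: the methylene ends C2 and C3 and the inner carbons C5 and C7, with chlorine on C5. The remaining two, C4 and C1, are the unsubstituted alkene carbons of the bromoquinone `O=C1C=C(Br)C(=O)[CH:4]=[CH:1]1`. C3-C4 forms and C2-C1 forms. C3-C7, C5-C2 and C4-C1 each drop to a single bond, while C7-C5 rises to a double bond, and the result is `O=C1C=C(Br)C(=O)[C@@H]2CC=C(Cl)C[C@H]12`. How high is the saddle point of this step, and by how many kilocalories does the answer depend on what is counted as the barrier?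

A convention comes before any value: unless something else is named, an energy here is an electronic energy at ωB97M-V/def2-TZVP on geometries from B3LYP-D3(BJ)/def2-SVP in the gas phase, and a barrier is counted from the separated molecules. On that footing the calculation finds a barrier of 13.0 kcal/mol in electronic energy above the separated molecules at ωB97M-V/def2-TZVP//B3LYP-D3(BJ)/def2-SVP in the gas phase.

The kind of energy is varied next. Zero-point energy is the vibrational energy that a molecule keeps even in its ground vibrational state. With it included, the same saddle point shows a barrier of 14.5 kcal/mol in electronic energy with zero-point energy above the separated molecules at ωB97M-V/def2-TZVP//B3LYP-D3(BJ)/def2-SVP in the gas phase. The thermal terms lead to a barrier of 13.9 kcal/mol in enthalpy above the separated molecules at ωB97M-V/def2-TZVP//B3LYP-D3(BJ)/def2-SVP in the gas phase. What does the step to free energy do? The computed answer is that going from electronic energy to free energy (harmonic, 1 atm) at B3LYP-D3(BJ)/def2-SVP in the gas phase raises the barrier, counted from the separated molecules, by 15.3 kcal/mol. The resulting value is a barrier of 28.3 kcal/mol in free energy (harmonic, 1 atm) above the separated molecules at ωB97M-V/def2-TZVP//B3LYP-D3(BJ)/def2-SVP in the gas phase. The other standard state corresponds to a barrier of 26.4 kcal/mol in free energy (harmonic, 1 M) above the separated molecules at ωB97M-V/def2-TZVP//B3LYP-D3(BJ)/def2-SVP in the gas phase.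

The level of theory is the second variable, with the geometries kept as they are. Side by side, the barrier in electronic energy above the separated molecules in the gas phase, always with the saddle point and the minima on both sides as optimised at B3LYP-D3(BJ)/def2-SVP, comes to 5.8 kcal/mol at B3LYP-D3(BJ)/def2-SVP, 4.1 kcal/mol at PBE0-D3(BJ)/def2-SVP, 7.1 kcal/mol at PBE0-D3(BJ)/def2-TZVP and 13.0 kcal/mol at ωB97M-V/def2-TZVP. Against the level of the geometry itself, set against B3LYP-D3(BJ)/def2-SVP, PBE0-D3(BJ)/def2-SVP//B3LYP-D3(BJ)/def2-SVP lowers the barrier, counted from the separated molecules, by 1.7 kcal/mol, both in electronic energy in the gas phase. With the other basis set, set against B3LYP-D3(BJ)/def2-SVP, PBE0-D3(BJ)/def2-TZVP//B3LYP-D3(BJ)/def2-SVP raises the barrier, counted from the separated molecules, by 1.3 kcal/mol, both in electronic energy in the gas phase.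

The medium is the third variable. For acetonitrile, going from the gas phase to a conductor-like polarizable continuum model of acetonitrile at B3LYP-D3(BJ)/def2-SVP, in electronic energy, lowers the barrier, counted from the separated molecules, by 1.5 kcal/mol, and going from the gas phase to the SMD (solvation model based on density) continuum model of acetonitrile at B3LYP-D3(BJ)/def2-SVP, in electronic energy, lowers the barrier, counted from the separated molecules, by 1.3 kcal/mol. For toluene, going from the gas phase to a conductor-like polarizable continuum model of toluene at B3LYP-D3(BJ)/def2-SVP, in electronic energy, moves the barrier, counted from the separated molecules, by 0.7 kcal/mol, which counts as about the same, and going from the gas phase to the SMD (solvation model based on density) continuum model of toluene at B3LYP-D3(BJ)/def2-SVP, in electronic energy, moves the barrier, counted from the separated molecules, by 0.1 kcal/mol, which counts as about the same.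

One quantity remains among the free energies, the treatment of the low vibrational modes. With that treatment the calculation yields a barrier of 27.2 kcal/mol in free energy (low modes after Grimme, 1 M) above the separated molecules at ωB97M-V/def2-TZVP//B3LYP-D3(BJ)/def2-SVP in the gas phase, and for the other standard state a barrier of 29.1 kcal/mol in free energy (low modes after Grimme, 1 atm) above the separated molecules at ωB97M-V/def2-TZVP//B3LYP-D3(BJ)/def2-SVP in the gas phase.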